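Notes to self, on what "the barrier" means for this one. Start with the drawing. In `FC(F)(F)[c:5]1nc[cH:7][n:1][n:6]1` the trifluoromethyl group sits on C5, and C5 is bonded to N6 and to the unlabelled ring nitrogen. C7 carries a hydrogen and is bonded to N1, and N1 is bonded to N6. In `Fc1ccc(C[C:3]#[CH:8])cc1` the two alkyne carbons differ: C3 carries the methylene group with the para-fluorophenyl ring, and C8 carries a hydrogen.

The whole step as drawn: `FC(F)(F)[c:5]1nc[cH:7][n:1][n:6]1.Fc1ccc(C[C:3]#[CH:8])cc1>>Fc1ccc(C[c:3]2[c:5](C(F)(F)F)nc[cH:7][cH:8]2)cc1.[N:1]#[N:6]`. Two bonds form, C5-C3 and C7-C8, and two break, C5-N6 and N1-C7. The atoms N1 and N6 leave as `N#N`, and `Fc1ccc(C[c:3]2[cH:8][cH:7]cn[c:5]2C(F)(F)F)cc1` remains, with the trifluoromethyl group on C5 and the benzyl group on the neighbouring C3.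

As drawn, from left to right, this step is a Diels-Alder reaction of a triazine or pyridazine with an alkyne in which dinitrogen leaves in the same kinetic step.

From the saddle point the path followed at this level leads down to the aromatic ring and dinitrogen and passes the bicyclic adduct's geometry without stopping at a minimum.

Open questions for this saddle point. How high is it? Above which starting point? What do other methods give on the same geometries? What does a continuum medium do to the number?

Convention for these notes: unless something else is named, barriers are counted from the separated molecules and given in electronic energy, in the gas phase, at ωB97M-V/def2-TZVP//B3LYP-D3(BJ)/def2-SVP. The calculation gives a barrier of 21.7 kcal/mol in electronic energy above the separated molecules at ωB97M-V/def2-TZVP//B3LYP-D3(BJ)/def2-SVP in the gas phase.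

The other starting point is the complex that the two molecules form. The same saddle point then has a barrier of 27.0 kcal/mol in electronic energy above the complex of the two partners at ωB97M-V/def2-TZVP//B3LYP-D3(BJ)/def2-SVP in the gas phase. As for the gap between the two starting points, counted from the complex of the two partners the barrier in electronic energy at B3LYP-D3(BJ)/def2-SVP in the gas phase is 7.7 kcal/mol higher than counted from the separated molecules. Keep basis-set superposition in mind: with a double-zeta basis, partners that sit close use each other's basis functions, so the complex and the saddle point both come out a few kcal/mol too low relative to the separated molecules.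

Next, the same structures with other methods. On the geometries optimised at B3LYP-D3(BJ)/def2-SVP, the saddle point's and those of the minima on both sides, the barrier in electronic energy above the separated molecules in the gas phase comes to 16.2 kcal/mol at B3LYP-D3(BJ)/def2-SVP, 19.4 kcal/mol at M06-2X/6-311+G(d,p), 13.7 kcal/mol at PBE0-D3(BJ)/def2-SVP, 21.7 kcal/mol at ωB97X-D/6-311+G(d,p) and 21.7 kcal/mol at ωB97M-V/def2-TZVP. Written as shifts, with B3LYP-D3(BJ)/def2-SVP as the reference, M06-2X/6-311+G(d,p)//B3LYP-D3(BJ)/def2-SVP gives a barrier, counted from the separated molecules, that is 3.2 kcal/mol higher, in electronic energy in the gas phase. For the next method, with B3LYP-D3(BJ)/def2-SVP as the reference, PBE0-D3(BJ)/def2-SVP//B3LYP-D3(BJ)/def2-SVP gives a barrier, counted from the separated molecules, that is 2.5 kcal/mol lower, in electronic energy in the gas phase. And for the last one in this comparison, with B3LYP-D3(BJ)/def2-SVP as the reference, ωB97X-D/6-311+G(d,p)//B3LYP-D3(BJ)/def2-SVP gives a barrier, counted from the separated molecules, that is 5.5 kcal/mol higher, in electronic energy in the gas phase.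

Now the continuum models, one solvent at a time. Going from the gas phase to a conductor-like polarizable continuum model of acetonitrile at B3LYP-D3(BJ)/def2-SVP, in electronic energy, raises the barrier, counted from the separated molecules, by 1.4 kcal/mol. With the second model of that solvent, going from the gas phase to the SMD (solvation model based on density) continuum model of acetonitrile at B3LYP-D3(BJ)/def2-SVP, in electronic energy, raises the barrier, counted from the separated molecules, by 2.5 kcal/mol. For the other solvent, going from the gas phase to a conductor-like polarizable continuum model of toluene at B3LYP-D3(BJ)/def2-SVP, in electronic energy, moves the barrier, counted from the separated molecules, by 0.8 kcal/mol: the two values count as about the same. Its second model completes the set: going from the gas phase to the SMD (solvation model based on density) continuum model of toluene at B3LYP-D3(BJ)/def2-SVP, in electronic energy, raises the barrier, counted from the separated molecules, by 2.3 kcal/mol.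

Where does the step lead? The path ends with a -101.6 kcal/mol reaction energy in electronic energy between the minima at the two ends of the path at ωB97M-V/def2-TZVP//B3LYP-D3(BJ)/def2-SVP in the gas phase. The reference method has a -99.5 kcal/mol reaction energy in electronic energy between the minima at the two ends of the path at B3LYP-D3(BJ)/def2-SVP in the gas phase.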